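`O=C1CC[CH:5]=[C:2]1Br.O=[N+]([O-])c1cccc([C:3](=[O:10])[O:7][OH:8])c1>>O=C1CC[C@@H:5]2[C@@:2]1(Br)[O:8]2.O=[N+]([O-])c1cccc([C:3]([OH:10])=[O:7])c1`

`O=C1CC[CH:5]=[C:2]1Br.C1CC1[C:3](=[O:10])[O:7][OH:8]>>O=C1CC[C@@H:5]2[C@@:2]1(Br)[O:8]2.C1CC1[C:3]([OH:10])=[O:7]`

Each of the two reactions drawn here, read from left to right, is an epoxidation of an alkene by a peracid (the Prilezhaev reaction).

The 3-nitrophenyl member and the cyclopropyl member start from the same alkene, a cyclopentenone: a five-membered ring ketone with its carbon-carbon double bond next to the carbonyl and a bromine on the alkene carbon beside the carbonyl. That bromine-bearing carbon is C2, and the other alkene carbon, C5, carries a hydrogen. The oxidant in each is a peracid. Its carbonyl carbon C3 holds the carbonyl oxygen O10 and the peroxide chain O7, O8, H8.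

In both reactions O8 is handed over to the alkene. C5-O8 and C2-O8 form, O8-O7 breaks, O8-H8 breaks and H8-O10 forms. C5-C2 drops to a single bond, O7-C3 rises to a double bond and C3-O10 drops to a single bond.

The one change is the group on C3. C3 keeps the same three neighbours, and the group stands next to the two oxygens O7 and O10, where the peroxide bond breaks and the new bond to hydrogen forms. The 3-nitrophenyl member has a benzene ring joined directly to C3, with the nitro group at the meta position from that join. The cyclopropyl member has a cyclopropyl ring joined to C3 through one ring carbon.

The alkene ends up as a bromo epoxide, with O8 bridging C5 and C2 and the bromine on C2. Each peracid ends up as its carboxylic acid, its group on C3 unchanged.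

Which barrier is the lower is said only for gaps over 1.0 kcal/mol; for either member a barrier is the height above the separated molecules; the geometries come from B3LYP-D3(BJ)/def2-SVP for both levels; the numbers compared are electronic energies in the gas phase.

At B3LYP-D3(BJ)/def2-SVP the calculation gives 13.0 kcal/mol for the 3-nitrophenyl member and 14.3 kcal/mol for the cyclopropyl member; the 3-nitrophenyl member's is the lower by 1.3 kcal/mol.

At ωB97M-V/def2-TZVP, the 3-nitrophenyl member has a barrier of 26.1 kcal/mol and the cyclopropyl member one of 28.5 kcal/mol; between the two lies a gap of 2.4 kcal/mol, the 3-nitrophenyl member being the lower.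

Set against B3LYP-D3(BJ)/def2-SVP, ωB97M-V/def2-TZVP moves the 3-nitrophenyl member's barrier by +13.1 kcal/mol and the cyclopropyl member's by +14.2 kcal/mol; the gap between the two, counted as the cyclopropyl member's barrier less the 3-nitrophenyl member's, changes from +1.3 kcal/mol to +2.4 kcal/mol, by 1.1 kcal/mol.

Taking the counted pairs of the class together, 474 pairs of 397 reactions, the same change of level moves a barrier by 11.5 kcal/mol in the median and a pair's gap by 0.7 kcal/mol, sizes without sign; eight of ten gaps move by 1.3 kcal/mol or less; the order that is called at B3LYP-D3(BJ)/def2-SVP, in 354 pairs, stands at ωB97M-V/def2-TZVP in 334, is turned round in 2 and is too close to call in 18; this pair is among those counted.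

Should a further pair of this class come up, the gap at ωB97M-V/def2-TZVP is estimated as the gap at B3LYP-D3(BJ)/def2-SVP, plus or minus 1.3 kcal/mol in eight cases of ten; a barrier by itself moves by 11.5 kcal/mol in the median, at least twice as far as a gap (0.7 kcal/mol); what is counted is what the change of level does to a pair's gap, not the error of either level.

Here the gap moves by 1.1 kcal/mol, which is within the allowance of 1.3 kcal/mol; the order of the two holds, with the 3-nitrophenyl member the lower at B3LYP-D3(BJ)/def2-SVP as at ωB97M-V/def2-TZVP.

How often such an estimate holds was counted on some computed cases of the class; for further cases it may hold less often.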